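`[O:7]=[CH:10][NH2:6].C#[C:1][CH:8](C=C)[NH2:4]`

C10-C1, O7-H4, C1-C8 and H4-N4 are the bonds to be made and broken in `[O:7]=[CH:10][NH2:6].C#[C:1][CH:8](C=C)[NH2:4]>>[H]/[N:4]=[CH:8]/C=C.C#[C:1][CH:10]([OH:7])[NH2:6]`. The bonds that change in this step: a carbon-carbon bond forms, a hydrogen-oxygen bond forms, a carbon-carbon bond breaks, a hydrogen-nitrogen bond breaks, a carbon-nitrogen single bond becomes a double bond and a carbon-oxygen double bond becomes a single bond; the members of its class, steps that start from two molecules, drawn from a public data set and recomputed here, share this pattern. The sorting looks at the changing bonds and at which of them share an atom, at nothing beyond in the molecules; the members hold up to 10 non-hydrogen atoms.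

What are the two molecules? One is formamide: C10 carries a hydrogen, the doubly bonded O7 and the amino nitrogen N6. The other is an open chain of five carbons. Its central carbon C8 carries a hydrogen, the amino nitrogen N4, a vinyl group and an ethynyl group, which is attached through the alkyne carbon C1. H4 is one of the two hydrogens on N4.

What passes between them? The ethynyl group leaves C8 for C10: C1-C8 breaks and C10-C1 forms. H4 leaves N4 for O7: H4-N4 breaks and O7-H4 forms. C8-N4 rises to a double bond, and C10-O7 drops to a single bond.

Which atoms take part in the ring at the saddle point? Six of the named atoms form it: C10, C1, C8, N4, H4 and O7. N6 lies outside it.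

What is new in the products? One is an imine, with a vinyl group and a hydrogen on C8 and one hydrogen on N4. In the other, C10 bears the ethynyl group and a hydroxyl group beside N6 and its hydrogen.

Both barriers are electronic energies in the gas phase, counted from the separated molecules, on geometries from B3LYP-D3(BJ)/def2-SVP. This step's barrier reads 60.7 kcal/mol at M06-2X/def2-TZVP and 62.1 kcal/mol at ωB97M-V/def2-TZVP, a move by +1.4 kcal/mol. Its class, 98 steps computed alike, has a median of +1.6 kcal/mol for that change, with eight of ten from +0.6 kcal/mol to +2.7 kcal/mol: this step lies inside that span. What carries over to a next step computed alike is the barrier at M06-2X/def2-TZVP plus the class's median, with an allowance of 1.1 kcal/mol, as an estimate of the barrier at ωB97M-V/def2-TZVP: in the class itself that held for eight of ten or more of the steps. This step's own barriers, 60.7 kcal/mol at M06-2X/def2-TZVP and 62.1 kcal/mol at ωB97M-V/def2-TZVP, differ by 1.4 kcal/mol; once the median is added the distance is 0.2 kcal/mol (the sum: 62.3 kcal/mol): within the allowance. The 98 steps counted include this step.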